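The forecaster had only the drawn structures, the list of bonds that change, and the method to be used; no energy, no length and no charge from the calculation was at hand. The starting material is `C=C[c:1]1[c:7](O)[c:3]1=[O:8]`, a three-membered carbon ring. C1 carries a vinyl group, C7 carries a hydroxyl group, and C3 is the carbonyl carbon with O8 on it. In the product `[H]/[O+]=[C-:7]\[C:1](=[C:3]=[O:8])C=C` the ring is gone. C7-C3 breaks, C3 stays attached to C1 and O8 as a ketene unit, and C7 keeps only C1 and the hydroxyl oxygen as neighbours.

The forecaster reasoned that opening the ring would leave a carbene centre at C7. It reasoned that the hydroxyl oxygen would feed a lone pair into that centre as the bond stretches. The forecaster judged that this help would ease the opening somewhat, but that making a carbene should still be costly. The open product was expected to lie above the ring compound in energy, so the transition state should look like the product. On the same grounds the forecaster expected the breaking bond to be long already at the saddle point.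

Now to the optimised structures, starting with the bond that matters. The ring compound has C7-C3 measuring 1.44 Å at the reactant end of the path, and the saddle point has C7-C3 measuring 2.07 Å at the transition state. On that distance, the forecast of 2.05 Å for C7-C3 came out 0.02 Å too short, which counts as a hit.

A word on definitions: charges are IAO charges and bond orders are Wiberg bond orders in the IAO basis. What remains between the two carbons is a bond order of 0.25 for C7-C3 at the transition state. The ketene side of the molecule shows a bond order of 1.39 for C3-C1 and a bond order of 2.11 for C3-O8. The charges can be followed on the two carbons that part. C7 carries 0.17 e on C7 at the reactant end of the path and -0.02 e on C7 at the transition state. For the carbonyl carbon the calculation finds 0.35 e on C3 at the reactant end of the path and 0.50 e on C3 at the transition state. Counted along the path, C7-C3 has covered 83% of the way to its product bond order. As for where the saddle point sits, the blind forecast that the transition state would be late holds: the saddle point is late.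

That leaves the energies, and here energies are given in electronic energy at B3LYP-D3(BJ)/def2-SVP in the gas phase, unless something else is named, and a barrier is counted from the minimum at the reactant end of the path. Going from the ring to the open form costs a reaction energy of 19.3 kcal/mol in electronic energy between the minima at the two ends of the path at B3LYP-D3(BJ)/def2-SVP in the gas phase. Two other functionals were tried on the same geometries. One returns a barrier in electronic energy above the minimum at the reactant end of the path at M06-2X/def2-TZVP//B3LYP-D3(BJ)/def2-SVP in the gas phase that comes to 22.0 kcal/mol. The other returns a barrier in electronic energy above the minimum at the reactant end of the path at ωB97M-V/def2-TZVP//B3LYP-D3(BJ)/def2-SVP in the gas phase that comes to 17.4 kcal/mol. At the level of the geometries themselves the opening has a barrier in electronic energy above the minimum at the reactant end of the path at B3LYP-D3(BJ)/def2-SVP in the gas phase that comes to 19.5 kcal/mol. The blind forecast of 35.0 kcal/mol for the barrier in electronic energy above the minimum at the reactant end of the path at B3LYP-D3(BJ)/def2-SVP in the gas phase came out 15.5 kcal/mol too high.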